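Look at the drawing first. The starting material, `[CH2:7]=[CH:9][O:4][CH2:6]/[CH:1]=[CH:8]/OC(C)C`, is one open-chain molecule with two double bonds, held apart by a methylene group and an oxygen. An isopropoxy group sits on C8, one carbon of the double bond C1-C8. Next to that double bond stands the methylene carbon C6, and C6 carries the oxygen O4. O4 in turn sits on C9, and C9 is double-bonded to the methylene end C7. So the chain runs C8, C1, C6, O4, C9, C7, with the isopropoxy group on C8 and only hydrogens on the other four carbons.

The reaction joins the two ends of that chain. Written out with labels, the change is `CC(C)O/[CH:8]=[CH:1]/[CH2:6][O:4][CH:9]=[CH2:7]>>CC(C)O[C@H:8]([CH2:7][CH:9]=[O:4])[CH:1]=[CH2:6]`. C7-C8 forms and O4-C6 breaks. C9-O4 rises to a double bond, and so does C6-C1. C7-C9 drops to a single bond, and so does C1-C8. What comes out is `[CH2:6]=[CH:1][C@@H:8]([CH2:7][CH:9]=[O:4])OC(C)C`: an aldehyde at C9, a vinyl group made of C1 and C6 on C8, and C8 now a stereocentre that keeps the isopropoxy group.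

Every one of these changes is shared by the two paths at hand. On either path the reacting atoms form a ring of six atoms at the transition state. What separates the paths is the shape of that ring, a chair on one and a boat on the other. The question for a chemist is how high each one stands, and how far apart they are.

Here is what a forecaster expected from the structures, with no number in hand. The forecaster reasoned that the chair would keep the two halves of the ring staggered. It thought that the boat would force C1 and C9 to eclipse. It argued, mistakenly, that the boat would also push the isopropoxy oxygen on C8 into a flagpole position; in such a boat the flagpole positions are at C1 and C9. It reasoned that the alkoxy group would act alike in both shapes and would leave the ranking alone. The forecaster expected that the chair path would have the lower barrier. It judged that the gap would be the margin typical of a simple open-chain system.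

Barriers are counted from the reactant at its lowest located minimum; unless something else is named they are given in electronic energy, in the gas phase, at ωB97M-V/def2-TZVP//B3LYP-D3(BJ)/def2-SVP. On the ranking of the two shapes, the blind forecast that the chair path would have the lower barrier holds: the barrier in electronic energy above the reactant at its lowest located minimum at ωB97M-V/def2-TZVP//B3LYP-D3(BJ)/def2-SVP in the gas phase on the boat path, 36.2 kcal/mol, is higher than that on the chair path, 33.2 kcal/mol. The blind forecast of 5.0 kcal/mol for the gap by which the chair path would lie below the other, both barriers taken in electronic energy above the reactant at its lowest located minimum at ωB97M-V/def2-TZVP//B3LYP-D3(BJ)/def2-SVP in the gas phase, came out 2.0 kcal/mol too large, which counts as a hit. For the two barriers themselves, the barrier in electronic energy above the reactant at its lowest located minimum at ωB97M-V/def2-TZVP//B3LYP-D3(BJ)/def2-SVP in the gas phase of the boat path lies 3.0 kcal/mol above that of the chair path. The chair path is favoured over the boat path, of the paths computed.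

What do the two transition states look like once they are laid side by side? How far have the bonds moved at each? Charges are IAO charges and bond orders are Wiberg bond orders in the IAO basis, at B3LYP-D3(BJ)/def2-SVP. On where each saddle point stands between reactant and product, the transition state is central in both paths. Take the new bond C7-C8 and the breaking bond O4-C6 on each path. At the chair transition state, C7-C8 is less advanced than O4-C6. For the other shape, O4-C6 is further along than C7-C8 at the boat transition state. Set next to each other, the two paths are about the same in the share of its change in bond order that C7-C8 has made, the share of its change in bond order that O4-C6 has made, the charge on C7, the charge on O4, the charge on C6 and the charge on C8, all at the transition state.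

At the end of each path stands `C=C[C@@H](CC=O)OC(C)C`, and the reaction energy in electronic energy between the separate, relaxed molecules of the two sides at ωB97M-V/def2-TZVP//B3LYP-D3(BJ)/def2-SVP in the gas phase on the chair path, -13.4 kcal/mol, and that on the boat path, -13.4 kcal/mol, are about the same. For the method that produced the geometries, the barrier in electronic energy above the reactant at its lowest located minimum at B3LYP-D3(BJ)/def2-SVP in the gas phase on the chair path, 27.4 kcal/mol, is lower than that on the boat path, 29.6 kcal/mol.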